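Question: for the step `C=[C-:7][N+:5]([C:1]#N)=[CH2:3]>>C=[C:7]([C:1]#N)[N:5]=[CH2:3]`, how high is the barrier, and how far does the number depend on the level at which it is evaluated?

Answer. Start with the groups around the reacting atoms in `C=[C-:7][N+:5]([C:1]#N)=[CH2:3]`. N5 bears a formal positive charge and holds three substituents: the cyano carbon C1, the methylene carbon C3 through a double bond, and the carbon C7. C7 bears the formal negative charge and is itself doubly bonded to a terminal methylene group. The two charged atoms are direct neighbours, and the cyano group sits on one of them. In the product `C=[C:7]([C:1]#N)[N:5]=[CH2:3]` both formal charges are gone and the cyano group stands on C7. Reading one drawing against the other, N5-C1 breaks and C7-C1 forms, so the cyano group moves from nitrogen to the adjacent carbon in a single step. The nitrogen keeps its drawn double bond to the methylene carbon on both sides of the arrow.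

What remains open is the cost of this shift and what the product end returns. A convention comes in at this point: barriers are counted from the minimum at the reactant end of the path; unless something else is named they are given in electronic energy, in the gas phase, at B3LYP-D3(BJ)/def2-SVP. The geometry's own level is B3LYP-D3(BJ)/def2-SVP; the saddle point and both minima were optimised there, and every other level is a single point on those structures. For the climb the calculation finds a barrier in electronic energy above the minimum at the reactant end of the path at B3LYP-D3(BJ)/def2-SVP in the gas phase that comes to 20.7 kcal/mol. Between the two ends of the path lies a reaction energy in electronic energy between the minima at the two ends of the path at B3LYP-D3(BJ)/def2-SVP in the gas phase that comes to -67.6 kcal/mol.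

What do the other two levels give for the same saddle point? Take them one by one. The next evaluation yields a barrier in electronic energy above the minimum at the reactant end of the path at M06-2X/def2-TZVP//B3LYP-D3(BJ)/def2-SVP in the gas phase that comes to 21.5 kcal/mol, beside a reaction energy in electronic energy between the minima at the two ends of the path at M06-2X/def2-TZVP//B3LYP-D3(BJ)/def2-SVP in the gas phase that comes to -71.4 kcal/mol. As for the shift, going from B3LYP-D3(BJ)/def2-SVP to M06-2X/def2-TZVP//B3LYP-D3(BJ)/def2-SVP, in electronic energy in the gas phase, moves the barrier, counted from the minimum at the reactant end of the path, by 0.9 kcal/mol, which counts as about the same. The remaining evaluation has a barrier in electronic energy above the minimum at the reactant end of the path at ωB97M-V/def2-TZVP//B3LYP-D3(BJ)/def2-SVP in the gas phase that comes to 22.6 kcal/mol, beside a reaction energy in electronic energy between the minima at the two ends of the path at ωB97M-V/def2-TZVP//B3LYP-D3(BJ)/def2-SVP in the gas phase that comes to -73.5 kcal/mol. Here going from B3LYP-D3(BJ)/def2-SVP to ωB97M-V/def2-TZVP//B3LYP-D3(BJ)/def2-SVP, in electronic energy in the gas phase, raises the barrier, counted from the minimum at the reactant end of the path, by 2.0 kcal/mol.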